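Student: Which bonds are made and which are broken when these two molecules combine, `CC(=O)N[c:6]1o[cH:1][cH:5][cH:8]1.C[N:4]=[O:9]>>CC(=O)N[C@:6]12O[C@H:1]([CH:5]=[CH:8]1)[O:9][N:4]2C`?

Tutor: Two bonds have to be made: C6-N4 and C1-O9. The step drawn here, read from left to right, is a hetero-Diels-Alder reaction of a diene with a heterodienophile. The diene is the furan `CC(=O)N[c:6]1[cH:8][cH:5][cH:1]o1`, a five-membered ring of C6, C8, C5, C1 and one oxygen, and that oxygen is bonded to both C6 and C1. C6 bears an acetamido group through its amide nitrogen, and C1 bears a hydrogen. The heterodienophile is nitrosomethane `C[N:4]=[O:9]`, with a double bond between N4 and O9 and a methyl group on N4. No pair of atoms joined on the left comes apart. In the furan part, C6-C8 drops to a single bond, C5-C1 drops to a single bond, and C8-C5 rises to a double bond. N4-O9 drops to a single bond. The product `CC(=O)N[C@:6]12[CH:8]=[CH:5][C@H:1]([O:9][N:4]1C)O2` is bridged: a six-membered ring of C6, C8, C5, C1, O9 and N4 is spanned by the former furan oxygen, which links C6 and C1. Both C6 and C1 are drawn with a defined configuration in this product.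

The comparison is of electronic energies in the gas phase; the two levels differ in how the energy is computed, not in the structures: the geometries are those of B3LYP-D3(BJ)/def2-SVP; by reaction energy is meant the difference between the separate, relaxed molecules of the two sides. The reaction energy of this step is -4.9 kcal/mol at B3LYP-D3(BJ)/def2-SVP, -0.3 kcal/mol at B3LYP-D3(BJ)/def2-TZVP, a shift of +4.6 kcal/mol. In this class, with 648 steps counted, the median shift is +6.6 kcal/mol and eight of ten fall between +4.2 kcal/mol and +7.8 kcal/mol; among those counted, this step lies inside that span. Given a further step of the class, the estimate of the reaction energy at B3LYP-D3(BJ)/def2-TZVP is the value at B3LYP-D3(BJ)/def2-SVP plus 6.6 kcal/mol, with a margin of 2.4 kcal/mol, as far as that span reaches from the median; the margin is on the shift between the two levels alone, not on how accurate either level is. Applied to this step, the rule turns -4.9 kcal/mol into 1.7 kcal/mol (plus 6.6 kcal/mol), where B3LYP-D3(BJ)/def2-TZVP gives -0.3 kcal/mol, 2.0 kcal/mol away, inside the margin. On the same geometries the more reliable ωB97M-V/def2-TZVP gives this step a reaction energy of -8.8 kcal/mol.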